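`FC(F)(F)[C:2]([CH:7]=[CH2:3])=[CH2:1].O=C[C:9](Cl)=[CH2:5]`

Two bonds have to be made: C3-C9 forms, joining a methylene end of the diene to the substituted alkene carbon of the dienophile, and C1-C5 forms, joining the other methylene end of the diene to the methylene end of the dienophile. In the same step C3-C7 drops to a single bond, C2-C1 drops to a single bond, C9-C5 drops to a single bond, and C7-C2 rises to a double bond. Written in full, the reaction is `FC(F)(F)[C:2]([CH:7]=[CH2:3])=[CH2:1].O=C[C:9](Cl)=[CH2:5]>>O=C[C@@:9]1(Cl)[CH2:3][CH:7]=[C:2](C(F)(F)F)[CH2:1][CH2:5]1`. The diene `FC(F)(F)[C:2]([CH:7]=[CH2:3])=[CH2:1]` is an open chain of four carbons, running C1, C2, C7, C3. C1 and C3 are its two methylene ends, each carrying two hydrogens. C7 is an inner carbon with one hydrogen. C2, the other inner carbon, carries the trifluoromethyl group and no hydrogen, and it is directly bonded to the reacting end C1. The dienophile `O=C[C:9](Cl)=[CH2:5]` is an alkene with both of its substituents on one carbon. C5 is a methylene end with two hydrogens. C9 carries a chlorine atom and a formyl group, both directly on this reacting atom. At the transition state the reacting atoms form a ring of six atoms, with the diene s-cis and the path exo. The product `O=C[C@@:9]1(Cl)[CH2:3][CH:7]=[C:2](C(F)(F)F)[CH2:1][CH2:5]1` is a cyclohexene whose ring runs C9, C3, C7, C2, C1, C5 and back to C9. The trifluoromethyl group stays on C2, now an alkene carbon of the ring, and C7 keeps its one hydrogen. C3, C1 and C5 are ring methylene carbons. C9 is a ring carbon with four different substituents: the chlorine atom, the formyl group, C3 and C5. The formyl group keeps its carbon-oxygen double bond. C2 and C9 stand opposite each other on the ring, with C7 and C3 between them on one side and C1 and C5 on the other. 38 reactions that we have computed ourselves make up a card of this reaction's class: each, as drawn, a Diels-Alder reaction, each with a path that joins its two ends; all of them are computed here along the path that puts the dienophile's carbonyl, cyano or nitro group exo (away from the diene's inner carbons) and places the carbon that bears it 1,4 to the diene's substituted carbon on the new ring, and pair a 2-substituted open-chain diene with a 1,1-disubstituted alkene. The level is ωB97M-V/def2-TZVP//B3LYP-D3(BJ)/def2-SVP in the gas phase, the energies are electronic, and a barrier counts from the separated molecules. The card's median barrier is 16.8 kcal/mol, and eight of ten of its barriers lie between 14.9 kcal/mol and 18.5 kcal/mol. Tried on its own members, each left out in turn, the median of the others misses the calculated barrier by 1.4 kcal/mol on the mean; 82% of these estimates lie within two kcal/mol. Made without this reaction, the estimate is 17.0 kcal/mol. Its calculated barrier is 15.8 kcal/mol. That lies inside the span of the card's middle eight tenths. The estimate is 1.2 kcal/mol too high; this miss is about as large as the card's mean error, 1.4 kcal/mol. At the saddle point, C3-C9: between 2.51 Å and 2.79 Å in eight of ten of the card's reactions, 2.61 Å by the card's estimate, 2.70 Å in the calculation; C1-C5: between 1.99 Å and 2.09 Å in eight of ten of the card's reactions, 2.04 Å by the card's estimate, 2.02 Å in the calculation. The saddle point is early, judged by how far the bond changes have come.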